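Which bonds change in this step, what sits at its reacting atoms, and where does its barrier stand among steps of the same class?

In `C[Si:3](C)(C)[CH2:1][C:6](c1ccccc1)=[O:4]>>C[Si:3](C)(C)[O:4][C:6](c1ccccc1)=[CH2:1]`, the left side shows Si3 bearing three methyl groups, with its fourth bond going to the methylene carbon C1. C1 carries two hydrogens and is bonded to the carbonyl carbon C6, and C6 bears a phenyl ring and a double bond to O4. The reactant `C[Si](C)(C)CC(=O)c1ccccc1` is a ketone with the phenyl ring on one side of the carbonyl group and a trimethylsilylmethyl group on the other.

The step drawn here, read from left to right, is a 1,3-shift of a silyl group from carbon to oxygen.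

The reacting atoms form the chain Si3, C1, C6, O4, and in the reactant the two ends of that chain, Si3 and O4, share no bond. Si3 has four bonds on each side of the arrow, and its three methyl groups stay on it. The Si3-C1 bond breaks, the Si3-O4 bond forms, C1-C6 rises to a double bond, and C6-O4 drops to a single bond. The product `[CH2:1]=[C:6]([O:4][Si:3](C)(C)C)c1ccccc1` is a silyl enol ether: C1 now bears two hydrogens and a double bond to C6, C6 bears that double bond, the phenyl ring and a single bond to O4, and O4 links C6 to Si3. The phenyl ring takes part in no bond change as drawn, and both hydrogens remain on C1.

Gas phase, electronic energies, barriers from the reactant at its lowest located minimum; the geometries come from B3LYP-D3(BJ)/def2-SVP. At B3LYP-D3(BJ)/def2-SVP this step's barrier is 33.6 kcal/mol, at ωB97M-V/def2-TZVP 29.8 kcal/mol: a move by -3.8 kcal/mol. In its class, 83 steps computed alike, the same change comes to -3.5 kcal/mol in the median and to between -4.1 kcal/mol and -2.8 kcal/mol in eight of ten: this step lies inside that span. A next step of this class computed alike: its barrier at B3LYP-D3(BJ)/def2-SVP plus the class's median, give or take 0.7 kcal/mol, is what to expect at ωB97M-V/def2-TZVP: it held in eight of ten or more of these steps. On this step itself 33.6 kcal/mol with the median added gives 30.1 kcal/mol, 0.3 kcal/mol from the 29.8 kcal/mol at ωB97M-V/def2-TZVP: within that allowance; with nothing added the two barriers lie 3.8 kcal/mol apart; this step is one of the 83 steps counted.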